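Which groups sit at the reacting atoms? In `C1CO[B:4]([CH2:5][CH:3]=[CH2:2])O1`, B4 carries two ring oxygens and the methylene carbon C5; C5 is joined to C3, and C3 is double-bonded to the terminal methylene C2. The ring around boron has five atoms: boron, two oxygens and two carbons. In `FC(F)C[CH:1]=[O:6]`, C1 carries a hydrogen, a double bond to O6 and a methylene that leads on to a difluoromethyl group.

What does the whole step look like as drawn? It is `C1CO[B:4]([CH2:5][CH:3]=[CH2:2])O1.FC(F)C[CH:1]=[O:6]>>FC(F)C[C@H:1]([CH2:2][CH:3]=[CH2:5])[O:6][B:4]1OCCO1`.

As drawn, from left to right, this step is an allylboration of an aldehyde.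

What stands on the product side? One molecule stands there, `FC(F)C[C@H:1]([CH2:2][CH:3]=[CH2:5])[O:6][B:4]1OCCO1`. Its C1 is a stereocentre, bearing a hydrogen, O6, C2 and the methylene toward the difluoromethyl group. Its B4 carries three oxygens and no carbon, and its terminal methylene is C5, where the reactant's was C2.

Which bonds are new? C2-C1 forms between the two molecules, and B4-O6 forms as well.

Which bond is gone? C5-B4 breaks.

What becomes of the double bonds? O6-C1 drops to a single bond, C2-C3 drops to a single bond, and C3-C5 rises to a double bond.

The two levels differ in how the energy is computed, not in the structures: the geometries are those of B3LYP-D3(BJ)/def2-SVP; the energies are electronic, in the gas phase; a reaction energy is the difference between the separate, relaxed molecules of the two sides.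

This step's reaction energy reads -46.3 kcal/mol at B3LYP-D3(BJ)/def2-SVP and -39.9 kcal/mol at B3LYP-D3(BJ)/def2-TZVP; that is a shift of +6.4 kcal/mol.

In this class, with 98 steps counted, the median shift is +6.1 kcal/mol, with eight of ten between +5.1 kcal/mol and +6.9 kcal/mol; among those counted, this step lies inside that span.

As to a further step of the class, the class's rule gives that step's reaction energy at B3LYP-D3(BJ)/def2-TZVP as the one at B3LYP-D3(BJ)/def2-SVP plus 6.1 kcal/mol; 1.0 kcal/mol is the margin (how far that span reaches from its median); the margin is on the shift between the two levels alone, not on how accurate either level is.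

On this step: -46.3 kcal/mol plus 6.1 kcal/mol gives -40.2 kcal/mol, against -39.9 kcal/mol at B3LYP-D3(BJ)/def2-TZVP; the difference, 0.3 kcal/mol, is inside the margin.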